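Which groups sit on and next to the reacting atoms in `O=[C:3]1[CH2:5][C@@H:8](c2cccc(C(F)(F)F)c2)[O:4]1>>O=[C:3]=[O:4].FC(F)(F)c1cccc([CH:8]=[CH2:5])c1`?

As drawn, from left to right, this step is a loss of carbon dioxide from a beta-lactone ([2+2] cycloreversion to an alkene).

The reactant, `O=[C:3]1[CH2:5][C@@H:8](c2cccc(C(F)(F)F)c2)[O:4]1`, holds a four-membered ring of three carbons and one oxygen. C3 is the carbonyl carbon of that ring, bearing the oxygen that lies outside it, and O4 is the ring oxygen. C5 is a methylene group standing between C3 and C8. C8 bears one hydrogen and an aryl ring, a phenyl ring with a trifluoromethyl group meta to C8. C8 is also the one stereocentre of the reactant, drawn with a defined configuration.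

Which bonds are gone on the product side? Two bonds break, C5-C3 and C8-O4, both single bonds of the four-membered ring, and the two share no atom. Their breaking opens the ring at two places and separates the atoms into two fragments: C3 and O4 in one, C5 and C8 in the other.

Which bonds are new on the product side? No pair of atoms is newly joined. The fragment holding C3 and O4 is `O=[C:3]=[O:4]`, carbon dioxide, in which O4-C3 rises to a double bond. The fragment holding C5 and C8 is `[CH2:5]=[CH:8]c1cccc(C(F)(F)F)c1`, an aryl-substituted alkene, in which C5-C8 rises to a double bond. The alkene has no stereocentre as drawn.

Both reaction energies are differences between the separate, relaxed molecules of the two sides, product side less reactant side; throughout this class one molecule becomes two; the level is B3LYP-D3(BJ)/def2-SVP in the gas phase, for geometries and harmonic frequencies too. In electronic energy the reaction energy is -11.8 kcal/mol, with zero-point energy -14.6 kcal/mol: this step's correction comes to -2.8 kcal/mol.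

Every vibration keeps some energy even at absolute zero, its zero-point energy; two molecules made from one have fewer vibrations together than the one had. Taking every class together, over 8,144 computed steps in which one molecule becomes two, none larger than 24 non-hydrogen atoms, the corrections centre on a median of -3.8 kcal/mol, with four in five between -5.0 kcal/mol and -2.4 kcal/mol; without a class to go by, the estimate is the electronic reaction energy less 3.8 kcal/mol, give or take 1.4 kcal/mol.

Within the class, over 172 counted steps, the correction has its median at -2.6 kcal/mol; -3.2 kcal/mol to -2.3 kcal/mol holds four of five; this step's own correction lies inside that range. On a further step of the class the estimate of the reaction energy with zero-point energy is its electronic reaction energy less 2.6 kcal/mol, give or take 0.6 kcal/mol, as far as that range reaches from the median; neither margin says how accurate a reaction energy is at this level: each measures the spread of the correction.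

This step by the coarser rule: -15.6 kcal/mol, against -14.6 kcal/mol from the calculation, a gap of 1.0 kcal/mol, inside that rule's margin of 1.4 kcal/mol. The class's rule on this step: -11.8 kcal/mol less 2.6 kcal/mol gives -14.4 kcal/mol, 0.2 kcal/mol from the computed -14.6 kcal/mol, inside the class's margin of 0.6 kcal/mol; the nearer estimate is the class's.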